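`[BH3-:5][NH3+:9].COC[C:6](c1cc(F)cc(F)c1)=[O:3]`

The carbonyl carbon C6 in `COC[C:6](c1cc(F)cc(F)c1)=[O:3]` carries a methoxymethyl group on one side and, on the other, a phenyl ring with two fluorine atoms, each meta to the ring carbon bonded to C6. Its double bond runs to O3, which bears nothing else. The partner `[BH3-:5][NH3+:9]` has a single bond between B5 and N9, a formal negative charge on boron, a formal positive charge on nitrogen, and three hydrogens on each of these two atoms. H5 is one of the hydrogens on B5, and H9 is one of those on N9. The reaction as drawn is `[BH3-:5][NH3+:9].COC[C:6](c1cc(F)cc(F)c1)=[O:3]>>[BH2:5][NH2:9].COC[C@H:6](c1cc(F)cc(F)c1)[OH:3]`. The step drawn here, read from left to right, is a transfer of two hydrogens from an amine borane to a carbonyl group.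

Two bonds break and two form. On the boron side, B5-H5 breaks and H5 goes to the carbonyl carbon, where H5-C6 is a new bond. On the nitrogen side, H9-N9 breaks and H9 goes to the carbonyl oxygen, where H9-O3 is a new bond. C6-O3 drops to a single bond. The two hydrogens start on neighbouring atoms of the amine borane and end on neighbouring atoms of the former carbonyl group. The methoxymethyl group and the fluorinated ring take part in none of these bond changes. In `COC[C@H:6](c1cc(F)cc(F)c1)[OH:3]`, C6 now bears the former H5 and a hydroxyl group and is drawn with one defined configuration. In `[BH2:5][NH2:9]`, B5 and N9 each bear two hydrogens and are drawn without formal charges.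

Gas phase, electronic energies, barriers from the complex of the two partners; the geometries come from B3LYP-D3(BJ)/def2-SVP. From the separated molecules this step's barrier at B3LYP-D3(BJ)/def2-SVP reads 0.7 kcal/mol; they first bind to a complex 12.9 kcal/mol below them, and from that complex the barriers here are counted. Keep basis-set superposition in mind: with a double-zeta basis, partners that sit close use each other's basis functions, so the complex and the saddle point both come out a few kcal/mol too low relative to the separated molecules. This step's barrier reads 13.6 kcal/mol at B3LYP-D3(BJ)/def2-SVP and 15.7 kcal/mol at ωB97M-V/def2-TZVP, a move by +2.1 kcal/mol. Over 155 steps of the class, computed alike, that change has a median of +3.4 kcal/mol; its middle eight tenths run from +2.4 kcal/mol to +4.3 kcal/mol: this step lies under the lower end of that span. The barrier at B3LYP-D3(BJ)/def2-SVP with the class's median added came within 1.0 kcal/mol of the barrier at ωB97M-V/def2-TZVP in eight of ten or more of these steps: allow for as much on a next step of the class. For this step the sum is 17.0 kcal/mol and the barrier at ωB97M-V/def2-TZVP 15.7 kcal/mol: 1.3 kcal/mol apart, outside the allowance; with nothing added the two barriers lie 2.1 kcal/mol apart; this step is one of the 155 steps counted.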